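`C[Si](C)(C)[C@@H:6]1[C:7](=O)[CH:1]=[C:8]1CC#N`

C6, a saturated ring carbon, carries a trimethylsilyl group and one hydrogen. Its neighbour C7 is the carbonyl carbon. C8, the other neighbour of C6, carries a cyanomethyl group, and C1 carries one hydrogen and is joined to C8 by the ring double bond. The reaction as drawn is `C[Si](C)(C)[C@@H:6]1[C:7](=O)[CH:1]=[C:8]1CC#N>>C[Si](C)(C)/[CH:6]=[C:8](/CC#N)[CH:1]=[C:7]=O`. As drawn, from left to right, this step is an electrocyclic ring opening of a cyclobutenone to a vinylketene. The left-hand structure holds a ring of four carbons, and the right-hand structure holds no ring. Read from the drawing, C7-C6 breaks. C8-C6 rises to a double bond, C1-C8 drops to a single bond, and C7-C1 rises to a double bond. The oxygen stays on C7, and the trimethylsilyl group stays on C6.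

From these structures the forecaster reasoned that the trimethylsilyl group on C6 should be the decisive substituent. It reasoned that the group should stabilize the breaking bond and the nascent double bond, and that the barrier should lie below that of the unsubstituted ring. The forecaster judged the cyanomethyl group on C8 to be mostly a spectator. The forecaster expected bond stretching and conrotation to advance together through a single transition state. The path should run in one smooth stage, with the transition state roughly midway.

In what comes next, the level is B3LYP-D3(BJ)/def2-SVP in the gas phase and the energies are given in electronic energy, unless something else is named; a barrier is counted from the minimum at the reactant end of the path. Likewise, by bond order is meant the Wiberg bond order in the IAO basis, by charge the IAO charge. The bond to watch along the path is C7-C6. 2% into the stretch of the path in which the bonds change, the electronic energy at B3LYP-D3(BJ)/def2-SVP in the gas phase stands at 6.4 kcal/mol above the minimum at the reactant end of the path; C7-C6 is 1.65 Å long (bond order 0.86).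

Where does the highest point lie? The transition state comes at 55% of the stretch of the path in which the bonds change. Regarding its place on the path, the blind forecast that the transition state would be central holds: judged by how far the bond changes have come, the transition state is central. For the one bond drawn as breaking, C7-C6 reaches half of its change at 48% of the stretch of the path in which the bonds change. Concerning the shape of the profile, the blind forecast that the path would run in one stage holds: along the path the bonds change in one stage.

How high does the path go? The saddle point gives a barrier of 21.6 kcal/mol in electronic energy above the minimum at the reactant end of the path at B3LYP-D3(BJ)/def2-SVP in the gas phase. Beside it stands a barrier of 23.9 kcal/mol in electronic energy above the minimum at the reactant end of the path at ωB97M-V/def2-TZVP//B3LYP-D3(BJ)/def2-SVP in the gas phase. The blind forecast of 27.0 kcal/mol for the barrier in electronic energy above the minimum at the reactant end of the path at B3LYP-D3(BJ)/def2-SVP in the gas phase lies 5.4 kcal/mol over the calculated value.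

The next look at C7-C6 comes on the product side of the saddle point. 76% into the stretch of the path in which the bonds change, the electronic energy at B3LYP-D3(BJ)/def2-SVP in the gas phase stands at 18.3 kcal/mol above the minimum at the reactant end of the path; C7-C6 is 2.36 Å long (bond order 0.20). At 76% of that stretch the path is not yet at its end: the energy there lies 18.9 kcal/mol above the minimum at the product end of the path. The calculation gives a reaction energy of -0.6 kcal/mol in electronic energy between the minima at the two ends of the path at B3LYP-D3(BJ)/def2-SVP in the gas phase.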